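In `COC[NH2+:1][BH3-:5].CC/[CH:4]=[N:6]/C>>COC[NH:1][BH2:5].CC[CH2:4][NH:6]C`, the bonds to be made are H1-N6 and H5-C4, and the bonds to be broken are H1-N1 and B5-H5. The step drawn here, read from left to right, is a transfer of two hydrogens from an amine borane to an imine. On the left stands the amine borane `[BH3-:5][NH2+:1]COC`, with a positive formal charge on N1 and a negative formal charge on B5. N1 carries H1, a second hydrogen and a methoxymethyl group; B5, bonded to N1, carries H5 and two further hydrogens. Its partner is the imine `CC/[CH:4]=[N:6]/C`, which bears no formal charge and whose C4-N6 bond is drawn double. C4 carries an ethyl group and one hydrogen, and N6 carries a methyl group and no hydrogen. Of the two hydrogens that change their partners, H1 stands on nitrogen on both sides of the step, whereas H5 stands on boron on the left and on carbon on the right. On the right stand two neutral molecules. One of them, `[BH2:5][NH:1]COC`, keeps one hydrogen on N1 and two on B5, and B5 has three bonds here where it had four on the left. The other, `CC[CH2:4][NH:6]C`, is a secondary amine: N6 now bears the former H1, the C4-N6 bond drops to a single bond, and C4, with the former H5 in place, is a methylene carbon of a propyl chain. A reaction energy here is the product side's energy less the reactant side's, taken between the separate, relaxed molecules of the two sides; the class is one in which two molecules become two others; the level is B3LYP-D3(BJ)/def2-SVP in the gas phase, for geometries and harmonic frequencies too. The electronic reaction energy of this step, -26.3 kcal/mol, becomes -24.2 kcal/mol with zero-point energy: the correction amounts to +2.1 kcal/mol. The correction is a change in zero-point energy, the energy that every vibration keeps even at absolute zero: the product side's less the reactant side's. Over 2,071 computed steps of every class in which two molecules become two others (up to 23 non-hydrogen atoms), +1.2 kcal/mol is the median correction, and from -0.2 kcal/mol to +1.8 kcal/mol lie four in five; for a similar step of a class not counted here: add 1.2 kcal/mol to its electronic reaction energy; margin 1.4 kcal/mol. A step run backwards has the opposite correction, though, so that estimate holds only for steps like those counted. Counting this class alone, 127 steps give a median correction of +1.7 kcal/mol, four in five between +1.3 kcal/mol and +2.1 kcal/mol; this step's own correction lies at the upper end of that range. With the class known, add 1.7 kcal/mol to a further step's electronic reaction energy to get the one with zero-point energy, with a margin of 0.4 kcal/mol, that range's farthest reach from its median; what the margin covers is the correction's spread, not the error of a reaction energy. For this step the count of molecules alone leads to -25.1 kcal/mol, the calculation to -24.2 kcal/mol: a gap of 0.9 kcal/mol, inside the count's margin of 1.4 kcal/mol. By the class's median, -26.3 kcal/mol plus 1.7 kcal/mol, the estimate for this step is -24.6 kcal/mol: a gap of 0.4 kcal/mol to the computed -24.2 kcal/mol, inside the class's margin of 0.4 kcal/mol; the nearer estimate is the class's.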